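`CS[C:1]([O:5][CH2:6][C:7](OC(F)(F)F)=[CH2:9])=[S:2]`

The ring where the bonds change has six atoms at the saddle point, S2, C1, O5, C6, C7 and C9, and it belongs to this step: `CS[C:1]([O:5][CH2:6][C:7](OC(F)(F)F)=[CH2:9])=[S:2]>>CS[C:1](=[O:5])[S:2][CH2:9][C:7](OC(F)(F)F)=[CH2:6]`. Reading the left side atom by atom: C1 carries a methylthio group, a double bond to S2 and a single bond to O5. O5 is bonded to the methylene carbon C6, which is joined to C7. C7 carries the trifluoromethoxy group and a double bond to the methylene end C9. On the right side, S2 is bonded to C9 and O5 has lost its link to C6. S2-C9 forms and O5-C6 breaks in the same step. C1-O5 rises to a double bond and S2-C1 drops to a single bond. C6-C7 rises to a double bond and C7-C9 drops to a single bond.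

As drawn, from left to right, this step is a concerted [3,3] rearrangement of an O-allylic thiono compound to the S-allylic thiolo compound. The shape at the saddle point is a boat.

The saddle point and the minima on both sides were optimised at B3LYP-D3(BJ)/def2-SVP in the gas phase, and the other levels here are single points on those geometries. Open questions for these notes: what does each other level do to the barrier, how high is the barrier at each one, and what is the reaction energy at each? Read every energy as electronic energy at B3LYP-D3(BJ)/def2-SVP in the gas phase unless the sentence names something else, and every barrier as measured from the reactant at its lowest located minimum.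

Shifts come first, starting with the level whose name keeps the functional and changes the basis set. In the calculation, going from B3LYP-D3(BJ)/def2-SVP to B3LYP-D3(BJ)/6-31G(d)//B3LYP-D3(BJ)/def2-SVP, in electronic energy in the gas phase, moves the barrier, counted from the reactant at its lowest located minimum, by 1.0 kcal/mol, which counts as about the same. Next come the two levels built on the other named functional, one basis set at a time. Here, going from B3LYP-D3(BJ)/def2-SVP to M06-2X/6-311+G(d,p)//B3LYP-D3(BJ)/def2-SVP, in electronic energy in the gas phase, raises the barrier, counted from the reactant at its lowest located minimum, by 5.6 kcal/mol. With the remaining basis set, going from B3LYP-D3(BJ)/def2-SVP to M06-2X/def2-TZVP//B3LYP-D3(BJ)/def2-SVP, in electronic energy in the gas phase, raises the barrier, counted from the reactant at its lowest located minimum, by 6.6 kcal/mol.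

Now the barriers themselves, in the same order, opening with the level of the geometry. For this step the calculation gives a barrier of 28.1 kcal/mol above the reactant at its lowest located minimum, in electronic energy at B3LYP-D3(BJ)/def2-SVP in the gas phase. The basis-set swap leaves the step with a barrier of 27.1 kcal/mol above the reactant at its lowest located minimum, in electronic energy at B3LYP-D3(BJ)/6-31G(d)//B3LYP-D3(BJ)/def2-SVP in the gas phase. The next single point on the same saddle point carries a barrier of 33.7 kcal/mol above the reactant at its lowest located minimum, in electronic energy at M06-2X/6-311+G(d,p)//B3LYP-D3(BJ)/def2-SVP in the gas phase. The remaining one carries a barrier of 34.7 kcal/mol above the reactant at its lowest located minimum, in electronic energy at M06-2X/def2-TZVP//B3LYP-D3(BJ)/def2-SVP in the gas phase.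

That leaves the two ends of the step, the reactant and the product, in the same order of levels. At the optimised minima there is a reaction energy between the reactant and the product, each at its lowest located minimum, in electronic energy at B3LYP-D3(BJ)/def2-SVP in the gas phase that comes to -13.5 kcal/mol. Beside it stands a reaction energy between the reactant and the product, each at its lowest located minimum, in electronic energy at B3LYP-D3(BJ)/6-31G(d)//B3LYP-D3(BJ)/def2-SVP in the gas phase that comes to -13.0 kcal/mol. Third in line comes a reaction energy between the reactant and the product, each at its lowest located minimum, in electronic energy at M06-2X/6-311+G(d,p)//B3LYP-D3(BJ)/def2-SVP in the gas phase that comes to -14.1 kcal/mol. Closing the list is a reaction energy between the reactant and the product, each at its lowest located minimum, in electronic energy at M06-2X/def2-TZVP//B3LYP-D3(BJ)/def2-SVP in the gas phase that comes to -14.1 kcal/mol.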